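I look at the drawing first: `C/[CH:6]=[CH:9]/[CH:8]=[CH:5]/Cl.FC(F)[CH:1]=[O:7]>>C[C@@H:6]1[CH:9]=[CH:8][C@H:5](Cl)[C@@H:1](C(F)F)[O:7]1`. C5 carries a chlorine. C6 carries a methyl group. C1 carries a difluoromethyl group and is double-bonded to O7. C5 and C6 are the two ends of the diene. C8 sits next to C5, and C9 sits next to C6. Two bonds must form: C5-C1 and C6-O7. C1-O7 drops to a single bond. C5-C8 and C9-C6 drop to single bonds as well. C8-C9 rises to a double bond. The product is a six-membered ring that holds O7.

The step drawn here, read from left to right, is a hetero-Diels-Alder reaction of a diene with a heterodienophile.

What should the climb be, from the structures alone? The forecaster reasoned that the two fluorines would pull electron density out of the carbon-oxygen double bond. It expected that pull to make the carbonyl carbon a good electrophile and to lower the barrier against a plain aldehyde. It expected the chlorine on C5 and the methyl on C6 to slow the approach. The forecaster argued that the strong carbon-oxygen double bond would push the barrier above those of all-carbon cases. It thought the oxygen lone pairs would give no help in bonding. For the reaction energy, the forecaster reasoned that trading two pi bonds for two sigma bonds should release energy. It expected the lost carbon-oxygen double bond to hold that release down. It expected the three substituents, two of them on adjacent ring positions, to cost some energy too.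

Now I need a number for the climb. The transition state is exo, and its reacting atoms form a ring of six. Unless something else is named, barriers are counted from the separated molecules and given in electronic energy, in the gas phase, at ωB97M-V/def2-TZVP//B3LYP-D3(BJ)/def2-SVP. The calculation gives a 19.4 kcal/mol barrier in electronic energy above the separated molecules at ωB97M-V/def2-TZVP//B3LYP-D3(BJ)/def2-SVP in the gas phase. The blind forecast of 27.0 kcal/mol for the barrier in electronic energy above the separated molecules at ωB97M-V/def2-TZVP//B3LYP-D3(BJ)/def2-SVP in the gas phase lies 7.6 kcal/mol over the calculated value.

I commit to that zero for now, but it is a choice. The two partners also form a complex, and that minimum is a starting point of its own. From there the climb comes out as a 19.6 kcal/mol barrier in electronic energy above the complex of the two partners at ωB97M-V/def2-TZVP//B3LYP-D3(BJ)/def2-SVP in the gas phase. How far apart do the two zeros lie? Counted from the complex of the two partners the barrier in electronic energy at B3LYP-D3(BJ)/def2-SVP in the gas phase is 3.5 kcal/mol higher than counted from the separated molecules. Keep basis-set superposition in mind: with a double-zeta basis, partners that sit close use each other's basis functions, so the complex and the saddle point both come out a few kcal/mol too low relative to the separated molecules.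

Next I go back to the separated molecules and change the method. The geometries stay put. With the saddle point and the minima on both sides kept as optimised at B3LYP-D3(BJ)/def2-SVP, the barrier in electronic energy above the separated molecules in the gas phase comes to 12.2 kcal/mol at B3LYP-D3(BJ)/def2-SVP, 18.0 kcal/mol at B3LYP-D3(BJ)/def2-TZVP, 19.5 kcal/mol at M06-2X/def2-TZVP, 10.9 kcal/mol at PBE0-D3(BJ)/def2-SVP and 19.4 kcal/mol at ωB97M-V/def2-TZVP. I then take each shift against the level of the geometries. From B3LYP-D3(BJ)/def2-SVP to B3LYP-D3(BJ)/def2-TZVP//B3LYP-D3(BJ)/def2-SVP the barrier, counted from the separated molecules, rises by 5.8 kcal/mol; both barriers are in electronic energy in the gas phase. Next, from B3LYP-D3(BJ)/def2-SVP to M06-2X/def2-TZVP//B3LYP-D3(BJ)/def2-SVP the barrier, counted from the separated molecules, rises by 7.3 kcal/mol; both barriers are in electronic energy in the gas phase. Last, from B3LYP-D3(BJ)/def2-SVP to PBE0-D3(BJ)/def2-SVP//B3LYP-D3(BJ)/def2-SVP the barrier, counted from the separated molecules, falls by 1.3 kcal/mol; both barriers are in electronic energy in the gas phase.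

Now I turn to where the step leads. The step has a reaction energy of -32.3 kcal/mol in electronic energy between the separate, relaxed molecules of the two sides at ωB97M-V/def2-TZVP//B3LYP-D3(BJ)/def2-SVP in the gas phase. The path has a reaction energy of -32.1 kcal/mol in electronic energy between the minima at the two ends of the path at ωB97M-V/def2-TZVP//B3LYP-D3(BJ)/def2-SVP in the gas phase. I also note a reaction energy of -28.8 kcal/mol in electronic energy between the minima at the two ends of the path at B3LYP-D3(BJ)/def2-SVP in the gas phase. The blind forecast of -17.0 kcal/mol for the reaction energy in electronic energy between the separate, relaxed molecules of the two sides at ωB97M-V/def2-TZVP//B3LYP-D3(BJ)/def2-SVP in the gas phase lies 15.3 kcal/mol over the calculated value.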